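`COC[C:4](=O)[O:2]/[CH:8]=[CH:7]\[C:5](C)=[O:9]>>COC[C:4](=O)[O:9]/[C:5](C)=[CH:7]\[CH:8]=[O:2]`

`CC(=O)c1ccc([C:4](=O)[O:2]/[CH:8]=[CH:7]\[C:5](C)=[O:9])cc1>>CC(=O)c1ccc([C:4](=O)[O:9]/[C:5](C)=[CH:7]\[CH:8]=[O:2])cc1`

Each of the two reactions drawn here, read from left to right, is a 1,5-shift of an acyl group between the two oxygens of an enol ester of a 1,3-dicarbonyl compound.

The methoxymethyl member and the 4-acetylphenyl member share one reacting chain. O2 is bonded to the acyl carbon C4 and to C8, C8 is double-bonded to C7, C7 is bonded to C5, and C5 carries a methyl group and the carbonyl oxygen O9. Each reactant is an ester in which the enol oxygen O2 links the acyl group to a vinyl unit ending in a methyl ketone. In both reactions, the acyl group passes from O2 to O9: the O9-C4 bond forms and the O2-C4 bond breaks. Along the chain, C5-C7 rises to a double bond, C8-O2 rises to a double bond, O9-C5 drops to a single bond, and C7-C8 drops to a single bond. The one group that is changed stands directly on C4, the atom that gains the bond to O9 and loses the bond to O2. In the methoxymethyl member, C4 carries a methylene group bearing a methoxy group. In the 4-acetylphenyl member, C4 carries a benzene ring with an acetyl group at the ring position opposite C4. Each product is an enol ester in which O9 joins C4 to C5, C5 carries the methyl group and is double-bonded to C7, and C7 is bonded to the aldehyde carbon C8, with O2 as its carbonyl oxygen.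

Either member's barrier starts from the reactant at its lowest located minimum; gaps of 1.0 kcal/mol or less are left uncalled; all barriers here are electronic energies in the gas phase; the energies at both levels rest on the geometries optimised at B3LYP-D3(BJ)/def2-SVP. At B3LYP-D3(BJ)/def2-SVP one finds a barrier of 14.0 kcal/mol for the methoxymethyl member and of 18.9 kcal/mol for the 4-acetylphenyl member: the two lie 4.9 kcal/mol apart, and the methoxymethyl member has the lower barrier. For the methoxymethyl member the barrier at ωB97M-V/def2-TZVP is 16.2 kcal/mol, for the 4-acetylphenyl member it is 20.0 kcal/mol; the gap is 3.8 kcal/mol, and the lower barrier is the methoxymethyl member's. Going from B3LYP-D3(BJ)/def2-SVP to ωB97M-V/def2-TZVP, the barrier of the methoxymethyl member moves by +2.2 kcal/mol, that of the 4-acetylphenyl member by +1.1 kcal/mol; with its sign, as the 4-acetylphenyl member's barrier less the methoxymethyl member's, the gap reads +4.9 kcal/mol and then +3.8 kcal/mol: a move of 1.1 kcal/mol. Across 311 counted pairs of 235 reactions in this class, a single barrier moves by a median of 1.9 kcal/mol, the gap of a pair by a median of 0.4 kcal/mol, signs left aside; eight of ten gaps stay within 0.8 kcal/mol; 175 of the pairs have a gap that is called at B3LYP-D3(BJ)/def2-SVP: at ωB97M-V/def2-TZVP the order is kept in 146 of these, turned round in none and too close to call in 29; the class's count takes in this pair too. Should a further pair of this class come up, carry the gap over from B3LYP-D3(BJ)/def2-SVP to ωB97M-V/def2-TZVP unchanged and allow 0.8 kcal/mol, which covers eight cases of ten; the barriers themselves move at least twice as far: 1.9 kcal/mol in the median against 0.4 kcal/mol; these numbers are on the change of level alone, not on how true either level is. Here the gap moves by 1.1 kcal/mol, which is beyond the allowance of 0.8 kcal/mol; the pair's order holds: the methoxymethyl member has the lower barrier at B3LYP-D3(BJ)/def2-SVP and at ωB97M-V/def2-TZVP.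

How often such an estimate holds was counted on some computed cases of the class; for further cases it may hold less often.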